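Look at the reaction as drawn, and begin with what sits on the reacting atoms: `CC[C@@:5]1(CC#N)[CH2:9][C:8](=O)[O:4]1>>CC[C:5](CC#N)=[CH2:9].O=[C:8]=[O:4]`. What do you see at C5? This carbon is quaternary: it carries an ethyl group, a cyanomethyl group, the ring oxygen O4 and the ring methylene C9. And next to it? C9 is a bare methylene, with two hydrogens and no substituent, and it links C5 to C8. C8 is the carbonyl carbon of an ester group, doubly bonded to an unlabelled oxygen and singly bonded to O4. Now count the ring: C5, C9, C8 and O4 make four atoms, a lactone with a stereocentre at C5. The cyano group stands one carbon away from C5, outside the ring.

What has to happen to reach the right-hand side? Two bonds of the ring must go: C9-C8 breaks, and C5-O4 breaks. That leaves two ring bonds, and you can see that each of them changes its order: C9-C5 rises to a double bond, and O4-C8 rises to a double bond. Which atom ends up where? O4 stays bound to C8, and C9 stays bound to C5. The ring therefore splits into two molecules. C8 departs with both its oxygens as carbon dioxide, `O=[C:8]=[O:4]`. The carbonyl oxygen on C8 keeps its double bond on both sides of the arrow. C5 and C9 remain as the alkene `[CH2:9]=[C:5](CC)CC#N`, with a terminal methylene on a carbon that still holds the ethyl and cyanomethyl groups. No hydrogen changes its place, and C5 is no longer a stereocentre.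

How high is the pass for this step? Energies are electronic, at B3LYP-D3(BJ)/def2-SVP; the barrier is counted from the minimum at the reactant end of the path; each number in a solvent rests on single points at the gas-phase geometries and is set against the gas phase; 0.5 kcal/mol or less counts as about the same. For this split of the ring into two molecules, the calculation gives a barrier of 35.7 kcal/mol in the gas phase. For acetonitrile, the conductor-like model lowers the barrier by 2.1 kcal/mol; SMD lowers it by 2.0 kcal/mol. For toluene, the conductor-like model lowers the barrier by 1.1 kcal/mol; SMD lowers it by 0.8 kcal/mol. Of the two solvents in the conductor-like model, acetonitrile gives the lower barrier, by 1.0 kcal/mol. By charge is meant the IAO charge. The labelled atoms are the ring atoms as drawn, C5, C9, C8 and O4: C9-C8 and C5-O4 break, while C9-C5 and O4-C8 rise to double bonds. The labelled atoms bear 0.28 e more charge, whatever its sign, at the transition state than at the reactant end of the path. Take 100 steps computed alike whose labelled atoms bear over 0.10 e more charge, signs aside, at the transition state: acetonitrile in the conductor-like model lowers the barrier in 64 of them, leaves it about the same in 20 and raises it in 16; this step is among the 64 with the lower barrier; in SMD acetonitrile lowers this step's barrier.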